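Exam question: follow the step below from the reactant end of its path to the product end, and state where the transition state lies and how high the barrier stands.

At the reactant end there are two separate molecules, `C[C:2]#[N+:5][CH2-:4]` and `[CH2:8]=[O:6]`. One of them has a methyl group attached to C2, a triple bond from C2 to N5, and a single bond from N5 to C4, a methylene end. N5 bears the formal positive charge and C4 the formal negative charge. The other molecule has C8 and O6 joined by a double bond, and neither atom bears a formal charge. C2 and C4 lie in one molecule, C8 and O6 in the other, so at this end C2 and C8 share no bond, and C4 and O6 share none.

The step as drawn is `C[C:2]#[N+:5][CH2-:4].[CH2:8]=[O:6]>>C[C:2]1=[N:5][CH2:4][O:6][CH2:8]1`. The step drawn here, read from left to right, is a 1,3-dipolar cycloaddition of a nitrile ylide to a carbonyl group.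

The drawn product, `C[C:2]1=[N:5][CH2:4][O:6][CH2:8]1`, carries no formal charges and holds a five-membered ring. Going round that ring from C2, the atoms are N5, C4, O6 and C8, and the methyl group stays on C2. Reading the two sides of the step against each other, two bonds form, C2-C8 and C4-O6, while C2-N5 drops to a double bond and C8-O6 drops to a single bond.

For what comes next, unless something else is named, an energy here is an electronic energy at B3LYP-D3(BJ)/def2-SVP in the gas phase, and a barrier is counted from the complex of the two partners. Bond orders are Wiberg bond orders in the IAO basis and charges are IAO charges.

Look at the pairs C2 with C8 and C4 with O6: at 25% of the stretch of the path in which the bonds change the electronic energy at B3LYP-D3(BJ)/def2-SVP in the gas phase is 1.7 kcal/mol above the complex of the two partners, with C2-C8 at 2.21 Å (bond order 0.30), C4-O6 at 2.60 Å (0.12).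

Where on the path does the transition state lie? The transition state lies at 30% of the stretch of the path in which the bonds change. Judged by how far the bond changes have come, the transition state is early.

How high does the energy stand there? The calculation gives a 1.7 kcal/mol barrier in electronic energy above the complex of the two partners at B3LYP-D3(BJ)/def2-SVP in the gas phase. Beside it stands a 2.3 kcal/mol barrier in electronic energy above the complex of the two partners at ωB97M-V/def2-TZVP//B3LYP-D3(BJ)/def2-SVP in the gas phase. The path has a single stage.

Turn to C2-C8 and C4-O6: at 96% of the stretch of the path in which the bonds change the electronic energy at B3LYP-D3(BJ)/def2-SVP in the gas phase is 44.3 kcal/mol below the complex of the two partners, with C2-C8 at 1.54 Å (bond order 0.97), C4-O6 at 1.66 Å (0.82).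

The point at 96% of that stretch is not the path's end: its energy stands 10.4 kcal/mol above the minimum at the product end of the path. The whole path has a -54.7 kcal/mol reaction energy in electronic energy between the minima at the two ends of the path at B3LYP-D3(BJ)/def2-SVP in the gas phase. For steps of this kind the more reliable ωB97M-V/def2-TZVP puts the reaction energy about 7 kcal/mol lower than B3LYP-D3(BJ)/def2-SVP does, which would make it about -62 kcal/mol for this step.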